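`C/[CH:7]=[CH:1]\CC#N.CC(C)[C:8](=[O:10])[O:2][OH:3]`

I read the drawing. C7 carries a methyl group. C1 carries a cyanomethyl group, so the cyano group stands one carbon away from the double bond between C7 and C1. The peracid has an isopropyl group on C8. C8 also holds the doubly bonded O10 and the single-bonded O2. O2 is joined to O3, and O3 holds H3.

Drawn out, the step is `C/[CH:7]=[CH:1]\CC#N.CC(C)[C:8](=[O:10])[O:2][OH:3]>>C[C@H:7]1[C@@H:1](CC#N)[O:3]1.CC(C)[C:8]([OH:10])=[O:2]`. As drawn, from left to right, this step is an epoxidation of an alkene by a peracid (the Prilezhaev reaction).

I list what must change. C7-O3 and C1-O3 form. H3-O10 forms. O3-H3 breaks, and O3-O2 breaks. O3 ends up on both C7 and C1, and H3 ends up on O10.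

The forecaster reasoned that the methyl group would help the alkene act as the nucleophile. It expected the cyano group to lower the donor ability somewhat through the saturated linker. It guessed a barrier from that balance. The forecaster reasoned that weakening of the peroxide linkage would drive the oxygen transfer. It expected O3-O2 to change before C1-O3. C1-O3, C7-O3 and the move of H3 to O10 should complete past the barrier. The forecaster judged the transition state to be neither reactant-like nor product-like, so it expected that point to be central. The forecaster reasoned that ring closure and proton transfer would follow the barrier with no intermediate, so it expected a single stage.

I turn to the calculation now. The setting, unless another is named: electronic energy, B3LYP-D3(BJ)/def2-SVP, the gas phase, with a barrier measured from the complex of the two partners. The bond orders are of Wiberg's kind, in the IAO basis.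

I start with the atoms around O3. 27% of the way along the stretch of the path in which the bonds change, the electronic energy at B3LYP-D3(BJ)/def2-SVP in the gas phase lies 18.0 kcal/mol above the complex of the two partners; C7-O3 measures 2.32 Å (bond order 0.16), C1-O3 measures 2.10 Å (0.22), H3-O10 measures 1.63 Å (0.14), O3-H3 measures 1.00 Å (0.72), O3-O2 measures 1.73 Å (0.66).

Where does the transition state lie? 40% of the stretch of the path in which the bonds change lies before the transition state.

How high is that point? The calculation reaches a barrier that comes to 29.5 kcal/mol above the complex of the two partners, in electronic energy at ωB97M-V/def2-TZVP//B3LYP-D3(BJ)/def2-SVP in the gas phase. The path itself shows a barrier that comes to 19.6 kcal/mol above the complex of the two partners, in electronic energy at B3LYP-D3(BJ)/def2-SVP in the gas phase. On the height of the barrier, the blind forecast of 16.0 kcal/mol for the barrier in electronic energy above the complex of the two partners at B3LYP-D3(BJ)/def2-SVP in the gas phase lies 3.6 kcal/mol under the calculated value. As for the place of that point, the blind forecast that the transition state would be central does not hold: early or late is judged here by the bond orders: on average the several forming and breaking bonds have come 28% of their way at the transition state (early under 40%, late over 60%), which makes it early; the place on the way, in per cent of the stretch, is a second measure.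

Do the bonds change together or one after the other? Along the path O3-O2 changes before H3-O10, and along the path C7-O3 lags behind O3-O2. Concerning the sequence, the blind forecast that O3-O2 would change before C1-O3 along the path has the numbers leaning for it: the bond orders put O3-O2 ahead, though not by enough on every measure for a firm call. For H3, along the path H3-O10 and O3-H3 change together.

Then I look at O3-O2 and O3-H3. 73% of the way along the stretch of the path in which the bonds change, the electronic energy at B3LYP-D3(BJ)/def2-SVP in the gas phase lies 6.6 kcal/mol above the complex of the two partners; C7-O3 measures 1.93 Å (bond order 0.54), C1-O3 measures 1.62 Å (0.76), H3-O10 measures 1.44 Å (0.30), O3-H3 measures 1.11 Å (0.56), O3-O2 measures 2.15 Å (0.14).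

At 73% of that stretch the path is not yet at its end: the energy there lies 64.3 kcal/mol above the minimum at the product end of the path. The calculation gives a reaction energy of -57.7 kcal/mol between the minima at the two ends of the path, in electronic energy at B3LYP-D3(BJ)/def2-SVP in the gas phase.

The blind forecast that the path would run in one stage holds: the path runs in one stage.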